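`FC(F)(F)[C:5]1=[N:1][C@H:6](F)[CH2:2]1>>FC(F)(F)[C:5](=[CH2:2])/[N:1]=[CH:6]/F`

`CCC(=O)[C@H:6]1[CH2:2][C:5](C(F)(F)F)=[N:1]1>>CCC(=O)/[CH:6]=[N:1]/[C:5](C(F)(F)F)=[CH2:2]`

Each of the two reactions drawn here, read from left to right, is a four-electron ring opening of a 1-azetine.

What stays the same in both reactions is the core: a four-membered ring of one nitrogen and three carbons. N1 is double-bonded to C5, which carries a trifluoromethyl group. C2 is the ring methylene between C5 and C6, and C6 carries one hydrogen and is bonded to N1. The drawn change is shared too. C2-C6 breaks, and that opens the ring. C2-C5 rises to a double bond, N1-C6 rises to a double bond, and C5-N1 drops to a single bond. No pair of atoms gets newly joined. The one group that is changed sits on C6, an atom at one end of the breaking bond. In the fluoro member that group is a fluorine atom bonded straight to C6. In the propanoyl member it is a propanoyl group, a ketone carbonyl with an ethyl chain, attached to C6 through the carbonyl carbon. Each product is an open chain: C2 is a methylene end double-bonded to C5, which keeps the trifluoromethyl group; C5 is singly bonded to N1; and N1 is double-bonded to C6, which still holds its hydrogen and the fluorine or the propanoyl group.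

The two barriers have one kind of zero: the reactant at its lowest located minimum; the barriers are told in electronic energy, in the gas phase; a gap is called only where it is larger than 1.0 kcal/mol; both levels are asked on one set of geometries, optimised at B3LYP-D3(BJ)/def2-SVP.

The barriers at B3LYP/def2-SVP are 26.8 kcal/mol for the fluoro member and 31.8 kcal/mol for the propanoyl member; the gap is 5.0 kcal/mol, and the lower barrier is the fluoro member's.

At B3LYP-D3(BJ)/def2-SVP the barrier is 26.6 kcal/mol for the fluoro member and 31.7 kcal/mol for the propanoyl member: the fluoro member has the lower one, by 5.1 kcal/mol.

The change from B3LYP/def2-SVP to B3LYP-D3(BJ)/def2-SVP moves the fluoro member's barrier by -0.2 kcal/mol and the propanoyl member's by -0.1 kcal/mol; the gap, the propanoyl member's barrier less the fluoro member's, goes from +5.0 kcal/mol to +5.1 kcal/mol: a move of 0.1 kcal/mol.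

For the 399 pairs counted in this class, which 336 reactions make up, a barrier's move has a median size of 0.3 kcal/mol, a gap's move one of 0.2 kcal/mol, and eight of ten gaps move by no more than 0.8 kcal/mol; 266 of the pairs have a gap that is called at B3LYP/def2-SVP: at B3LYP-D3(BJ)/def2-SVP the order is kept in 254 of these, turned round in none and too close to call in 12; this pair is among those counted.

As for a further pair of this class, the estimate of the gap at B3LYP-D3(BJ)/def2-SVP is the gap at B3LYP/def2-SVP, to within 0.8 kcal/mol in eight cases of ten; a barrier by itself moves by 0.3 kcal/mol in the median, more than a gap (0.2 kcal/mol) but less than twice as far; what is counted is how the change of level carries through a pair, not the error of either level.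

This pair's gap moves by 0.1 kcal/mol, within the 0.8 kcal/mol that eight of ten keep; the fluoro member has the lower barrier at B3LYP/def2-SVP and at B3LYP-D3(BJ)/def2-SVP alike: the order holds.

How often such an estimate holds was counted on some computed cases of the class; for further cases it may hold less often.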